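`CC(=O)O/[CH:7]=[CH:3]/[CH:6]=[CH2:9].O=C1OC(=O)[CH:5]=[CH:2]1`

Six carbon atoms, C9, C6, C3, C7, C5 and C2, make up the ring of reacting atoms at the saddle point of this cycloaddition, and the bond changes are read directly from the drawn structures. The diene `CC(=O)O/[CH:7]=[CH:3]/[CH:6]=[CH2:9]` carries an acetoxy group on C7 and ends in the methylene carbon C9. The cyclic anhydride `O=C1OC(=O)[CH:5]=[CH:2]1` offers its ring double bond between C2 and C5. In the product `CC(=O)O[C@@H:7]1[CH:3]=[CH:6][CH2:9][C@H:2]2C(=O)OC(=O)[C@@H:5]12`, C9-C2 and C7-C5 are new bonds. C9-C6 drops to a single bond, and C3-C7 drops to a single bond as well. C6-C3 rises to a double bond, while C2-C5 drops to a single bond. The transition state treated in this case is the exo one.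

The saddle point and the minima on both sides were optimised at B3LYP-D3(BJ)/def2-SVP in the gas phase; every other level enters as a single point on those structures. For a reader who meets a barrier quoted for this step, two questions are open. By how much does the quoted value depend on the level that is named with it? And which way does each change of level act?

The convention comes before any energy: the level is B3LYP-D3(BJ)/def2-SVP in the gas phase and the energies are given in electronic energy, unless something else is named; a barrier is counted from the separated molecules.

The shifts are taken in the order of the levels. For the hybrid that comes next, going from B3LYP-D3(BJ)/def2-SVP to PBE0-D3(BJ)/def2-SVP//B3LYP-D3(BJ)/def2-SVP, in electronic energy in the gas phase, lowers the barrier, counted from the separated molecules, by 1.4 kcal/mol. For the range-separated one, going from B3LYP-D3(BJ)/def2-SVP to ωB97X-D/def2-SVP//B3LYP-D3(BJ)/def2-SVP, in electronic energy in the gas phase, raises the barrier, counted from the separated molecules, by 4.7 kcal/mol. These two statements concern this saddle point alone, and no ranking of the levels is implied by them.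

With the shifts stated, the barriers themselves can be set down in the same order: the barrier in electronic energy above the separated molecules in the gas phase, always with the saddle point and the minima on both sides as optimised at B3LYP-D3(BJ)/def2-SVP, comes to 5.3 kcal/mol at B3LYP-D3(BJ)/def2-SVP, 3.9 kcal/mol at PBE0-D3(BJ)/def2-SVP and 10.0 kcal/mol at ωB97X-D/def2-SVP.

The reaction energies form a separate matter, counted between reactants and the bicyclic product. At the level of the geometries the calculation gives a -43.5 kcal/mol reaction energy in electronic energy between the separate, relaxed molecules of the two sides at B3LYP-D3(BJ)/def2-SVP in the gas phase. The second level yields a -53.3 kcal/mol reaction energy in electronic energy between the separate, relaxed molecules of the two sides at PBE0-D3(BJ)/def2-SVP//B3LYP-D3(BJ)/def2-SVP in the gas phase. The third entry is a -51.5 kcal/mol reaction energy in electronic energy between the separate, relaxed molecules of the two sides at ωB97X-D/def2-SVP//B3LYP-D3(BJ)/def2-SVP in the gas phase. Outside that comparison, ωB97M-V/def2-TZVP gives this step a barrier of 13.0 kcal/mol and a reaction energy of -44.6 kcal/mol on the same geometries.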